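A student asks: how far does the barrier of this step differ from one level of theory to the next?

Let us take it patiently, starting with the structures. Here is the step as drawn: `Br[C:6]([CH:4]=[CH2:2])=[CH2:1].C1COC(C[CH:5]=[O:8])O1>>Br[C:6]1=[CH:4][CH2:2][O:8][C@H:5](CC2OCCO2)[CH2:1]1`. Bromine sits on C6, and C6 also carries C1 as a methylene end and C4, which in turn bears the other methylene end, C2. In `[O:8]=[CH:5]CC1OCCO1` the reacting atoms are C5 and O8 of the aldehyde group, and C5 bears a methylene link to a ring that holds two oxygen atoms. Read across the arrow, two bonds form: C1-C5 and C2-O8. C6-C4 rises to a double bond. C1-C6, C4-C2 and C5-O8 each drops to a single bond. The drawn product `Br[C:6]1=[CH:4][CH2:2][O:8][C@H:5](CC2OCCO2)[CH2:1]1` has a six-membered ring, with bromine on C6 and the side chain on C5.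

The step drawn here, read from left to right, is a hetero-Diels-Alder reaction of a diene with a heterodienophile.

The saddle point, where the reacting atoms form a ring of six atoms in an endo shape, and the minima on both sides were optimised at B3LYP-D3(BJ)/def2-SVP. Every other level here is a single point on those geometries. So, how high is the barrier at each level? And how far does each value lie from the value at the geometry's own level?

Unless something else is named, an energy here is an electronic energy at B3LYP-D3(BJ)/def2-SVP in the gas phase and a barrier is counted from the separated molecules. The starting value is a 17.7 kcal/mol barrier at B3LYP-D3(BJ)/def2-SVP in the gas phase, in electronic energy, above the separated molecules. Now take the single points, one after another. The calculation opens with a 27.4 kcal/mol barrier at B3LYP/6-31G(d)//B3LYP-D3(BJ)/def2-SVP in the gas phase, in electronic energy, above the separated molecules. Next in line stands a 27.9 kcal/mol barrier at B3LYP/def2-SVP//B3LYP-D3(BJ)/def2-SVP in the gas phase, in electronic energy, above the separated molecules. The third single point brings a 17.3 kcal/mol barrier at B3LYP-D3(BJ)/6-31G(d)//B3LYP-D3(BJ)/def2-SVP in the gas phase, in electronic energy, above the separated molecules. Of the remaining two levels, one brings a 25.7 kcal/mol barrier at ωB97X-D/def2-TZVP//B3LYP-D3(BJ)/def2-SVP in the gas phase, in electronic energy, above the separated molecules. The other comes out with a 24.5 kcal/mol barrier at ωB97M-V/def2-TZVP//B3LYP-D3(BJ)/def2-SVP in the gas phase, in electronic energy, above the separated molecules.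

What about the energy of the step as a whole, product against starting molecules? The geometry's own level yields a -30.1 kcal/mol reaction energy at B3LYP-D3(BJ)/def2-SVP in the gas phase, in electronic energy, between the separate, relaxed molecules of the two sides. In the same order as before, the list opens with a -22.0 kcal/mol reaction energy at B3LYP/6-31G(d)//B3LYP-D3(BJ)/def2-SVP in the gas phase, in electronic energy, between the separate, relaxed molecules of the two sides. Beside it stands a -22.0 kcal/mol reaction energy at B3LYP/def2-SVP//B3LYP-D3(BJ)/def2-SVP in the gas phase, in electronic energy, between the separate, relaxed molecules of the two sides. Then comes a -30.2 kcal/mol reaction energy at B3LYP-D3(BJ)/6-31G(d)//B3LYP-D3(BJ)/def2-SVP in the gas phase, in electronic energy, between the separate, relaxed molecules of the two sides. The next entry is a -27.7 kcal/mol reaction energy at ωB97X-D/def2-TZVP//B3LYP-D3(BJ)/def2-SVP in the gas phase, in electronic energy, between the separate, relaxed molecules of the two sides. The list closes with a -28.6 kcal/mol reaction energy at ωB97M-V/def2-TZVP//B3LYP-D3(BJ)/def2-SVP in the gas phase, in electronic energy, between the separate, relaxed molecules of the two sides.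

Now you can have your answer, level by level, for the barrier. To begin with, going from B3LYP-D3(BJ)/def2-SVP to B3LYP/6-31G(d)//B3LYP-D3(BJ)/def2-SVP, in electronic energy in the gas phase, raises the barrier, counted from the separated molecules, by 9.7 kcal/mol. Likewise, going from B3LYP-D3(BJ)/def2-SVP to B3LYP/def2-SVP//B3LYP-D3(BJ)/def2-SVP, in electronic energy in the gas phase, raises the barrier, counted from the separated molecules, by 10.2 kcal/mol. For the third single point, going from B3LYP-D3(BJ)/def2-SVP to B3LYP-D3(BJ)/6-31G(d)//B3LYP-D3(BJ)/def2-SVP, in electronic energy in the gas phase, moves the barrier, counted from the separated molecules, by 0.4 kcal/mol: the two values count as about the same. Turning to the remaining two, going from B3LYP-D3(BJ)/def2-SVP to ωB97X-D/def2-TZVP//B3LYP-D3(BJ)/def2-SVP, in electronic energy in the gas phase, raises the barrier, counted from the separated molecules, by 8.0 kcal/mol. And finally, going from B3LYP-D3(BJ)/def2-SVP to ωB97M-V/def2-TZVP//B3LYP-D3(BJ)/def2-SVP, in electronic energy in the gas phase, raises the barrier, counted from the separated molecules, by 6.8 kcal/mol.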